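`C[N+:3](=[CH2:7])[N-:1]C(=O)c1ccccc1.FC(F)(F)[C:2]#[CH:4]>>C[N:3]1[CH2:7][CH:4]=[C:2](C(F)(F)F)[N:1]1C(=O)c1ccccc1`

`C[N+:3](=[CH2:7])[N-:1]C(=O)c1ccccc1.CS[C:2]#[CH:4]>>CS[C:2]1=[CH:4][CH2:7][N:3](C)[N:1]1C(=O)c1ccccc1`

The pair shown is made of two reactions of a single class: from left to right as drawn, a 1,3-dipolar cycloaddition of an azomethine imine to an alkyne each time.

One group is exchanged between the two structures: the trifluoromethyl member has a trifluoromethyl group on C2 of its alkyne, the methylthio member a methylthio group on that atom. On the left-hand side of each reaction stand two separate molecules. One is the azomethine imine, with a positive formal charge on N3, a negative formal charge on N1, a benzoyl group on N1, a methyl group on N3 and a double bond from N3 to the methylene carbon C7. The other is a terminal alkyne, with a triple bond between C4 and C2 and a hydrogen on C4. On the right-hand side of each reaction stands one neutral molecule that holds a five-membered ring. Two bonds are new there, and they are the same in both members: C7-C4 forms, and N1-C2 forms. No bond between two atoms is gone altogether. C7-N3 drops to a single bond, and the triple bond C4-C2 of the alkyne is a double bond in the ring. The formal charges on N1 and N3 are gone. The exchanged group stands directly on C2 on both sides, an atom whose bonds change: in the alkyne C2 carries the group and C4, and in the ring it carries the group, C4 and N1. In the trifluoromethyl member the atom bound to C2 is the carbon of the group, in the methylthio member its sulfur.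

For both members the reaction energy is taken between the separate, relaxed molecules of the two sides, right-hand side less left-hand side; a difference of 1.0 kcal/mol or less is too close to call; above that, the lower reaction energy is the more negative or less positive one; the structures of reactants and products were optimised once, in the gas phase, and both media use them; what is compared throughout is the electronic reaction energy at B3LYP-D3(BJ)/def2-SVP.

The trifluoromethyl member's reaction energy in the gas phase amounts to -62.5 kcal/mol, the methylthio member's to -59.2 kcal/mol: a difference of 3.3 kcal/mol, and the trifluoromethyl member lies lower.

The reaction energies in a conductor-like polarizable continuum model of toluene are -60.7 kcal/mol (the trifluoromethyl member) and -56.4 kcal/mol (the methylthio member); the difference comes to 4.3 kcal/mol, and the lower value belongs to the trifluoromethyl member.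

Run the methylthio member's reaction forwards and the trifluoromethyl member's backwards, on paper: the energy of that exchange is the methylthio member's reaction energy less the trifluoromethyl member's.

As the medium changes, the trifluoromethyl member's reaction energy shifts by +1.8 kcal/mol, the methylthio member's by +2.8 kcal/mol; with its sign, the difference is +3.3 kcal/mol before and +4.3 kcal/mol after the change, 1.0 kcal/mol apart.

From 92 reactions of this class 79 pairs were formed and counted: 0.4 kcal/mol is the median size of a difference's change, 2.9 kcal/mol that of a reaction energy's shift; in eight pairs out of ten the change is 1.0 kcal/mol or less; for the 55 pairs that can be ranked in the gas phase, the ranking in the conductor-like model of toluene is the same in 54, reversed in none and too close to call in 1; this pair was itself counted.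

For one more pair from the class, no correction is applied: the difference in the gas phase is taken over in the conductor-like model of toluene, and eight times out of ten that misses by 1.0 kcal/mol or less; of the 55 ranked pairs the ranking survives in 54; the 0.4 kcal/mol of a difference compares with 2.9 kcal/mol for a reaction energy on its own: at least double; whether the continuum model is right in itself, these counts do not say.

Held against that rule, this pair's difference changes by 1.0 kcal/mol, within the rule's 1.0 kcal/mol; the trifluoromethyl member stays the lower member, in the gas phase and in the conductor-like model of toluene.

How often such an estimate holds was counted on some computed cases of the class; for further cases it may hold less often.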